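In `C/[N:3]=[C:4](/C)[CH:2](C)[CH:6](O)[NH2:1]>>[H]/[N:1]=[CH:6]\O.C[NH:3]/[C:4](C)=[CH:2]\C`, the reactant carries a methyl group on N3 and a second methyl group on C4, the two ends of a carbon-nitrogen double bond. C2, next to C4, bears a third methyl group and is joined to C6. C6 bears a hydroxyl group and the amino nitrogen N1, and H1 is one of the two hydrogens on N1. Read across the arrow, H1 passes from N1 to N3: N3-H1 forms and N1-H1 breaks. C6-C2 breaks as well, so the one molecule leaves as two. C6-N1 rises to a double bond, C2-C4 rises to a double bond, and C4-N3 drops to a single bond. At the saddle point the reacting atoms form a ring of six atoms.

The saddle point and the minima on both sides were optimised at B3LYP-D3(BJ)/def2-SVP, and every other level is a single point on those geometries. How high is the barrier, and how far does its value differ from level to level? Energies are given in electronic energy at B3LYP-D3(BJ)/def2-SVP in the gas phase, unless something else is named, and a barrier is counted from the minimum at the reactant end of the path. The calculation assigns the step a barrier in electronic energy above the minimum at the reactant end of the path at B3LYP-D3(BJ)/def2-SVP in the gas phase that comes to 44.5 kcal/mol. The first single point yields a barrier in electronic energy above the minimum at the reactant end of the path at B3LYP/def2-SVP//B3LYP-D3(BJ)/def2-SVP in the gas phase that comes to 45.6 kcal/mol. The second single point comes out with a barrier in electronic energy above the minimum at the reactant end of the path at ωB97M-V/def2-TZVP//B3LYP-D3(BJ)/def2-SVP in the gas phase that comes to 52.8 kcal/mol.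

What separates the two ends of the path? The geometries' own level has a reaction energy of 10.6 kcal/mol in electronic energy between the minima at the two ends of the path at B3LYP-D3(BJ)/def2-SVP in the gas phase. The first single point has a reaction energy of 9.1 kcal/mol in electronic energy between the minima at the two ends of the path at B3LYP/def2-SVP//B3LYP-D3(BJ)/def2-SVP in the gas phase. The second single point has a reaction energy of 12.8 kcal/mol in electronic energy between the minima at the two ends of the path at ωB97M-V/def2-TZVP//B3LYP-D3(BJ)/def2-SVP in the gas phase.

Now the barrier again, level by level. For the dispersion term, at B3LYP-D3(BJ)/def2-SVP, in electronic energy, the D3(BJ) dispersion term lowers the barrier, counted from the minimum at the reactant end of the path, by 1.1 kcal/mol. For the remaining level, set against B3LYP-D3(BJ)/def2-SVP, ωB97M-V/def2-TZVP//B3LYP-D3(BJ)/def2-SVP raises the barrier, counted from the minimum at the reactant end of the path, by 8.3 kcal/mol, both in electronic energy in the gas phase.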